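Start with what sits on the two reacting molecules. One is `CC/[CH:2]=[N+:4](/C)[O-:5]`: C2 carries an ethyl group and one hydrogen, N4 carries a methyl group and a positive charge, and O5 is bonded to N4 and carries a negative charge. The other is `C[C:1](C)=[CH:8][N+](=O)[O-]`: C1 carries two methyl groups, and C8 carries one hydrogen and the nitro group. A ring closes when C2 and O5 each take one carbon of the alkene, and there are two ways to hand them out.

In one pairing C2-C1 and O5-C8 form, and the nitro-bearing carbon ends up on oxygen: `CC/[CH:2]=[N+:4](/C)[O-:5].C[C:1](C)=[CH:8][N+](=O)[O-]>>CC[C@@H:2]1[N:4](C)[O:5][C@@H:8]([N+](=O)[O-])[C:1]1(C)C`. In the other pairing C2-C8 and O5-C1 form, and the nitro-bearing carbon ends up on carbon: `CC/[CH:2]=[N+:4](/C)[O-:5].C[C:1](C)=[CH:8][N+](=O)[O-]>>CC[C@@H:2]1[N:4](C)[O:5][C:1](C)(C)[C@H:8]1[N+](=O)[O-]`. Either way the product is a ring of five atoms, C1-C8 drops to a single bond, and C2-N4 drops to a single bond. Each pairing comes as an endo and an exo path, and that makes four products to draw. The endo nitro-bearing carbon at oxygen path leads to `CC[C@@H]1N(C)O[C@@H]([N+](=O)[O-])C1(C)C`, the exo nitro-bearing carbon at oxygen path to `CC[C@@H]1N(C)O[C@H]([N+](=O)[O-])C1(C)C`, the endo nitro-bearing carbon at carbon path to `CC[C@H]1[C@H]([N+](=O)[O-])C(C)(C)ON1C`, and the exo nitro-bearing carbon at carbon path to `CC[C@@H]1[C@H]([N+](=O)[O-])C(C)(C)ON1C`.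

The forecaster reasoned that the nitro group would leave C1 electron-poor and that O5 would be the nucleophilic end of the dipole. It reasoned that C2 should pair best with C8, the carbon next to the nitro group. The forecaster expected that the two paths joining O5 to C1 would have the lowest barriers. The other pairing would force C2 and its ethyl group onto the dimethyl carbon C1, and it would send O5 to a carbon that the forecaster thought electron-rich. Within each pairing the forecaster expected that the nitro group would meet repulsion near the N-methyl group in the endo approach, so each exo path should have the slightly lower barrier.

Unless something else is named, barriers are counted from the separated molecules and given in electronic energy, in the gas phase, at ωB97M-V/def2-TZVP//B3LYP-D3(BJ)/def2-SVP. The blind forecast that the barriers would rise in the order the exo nitro-bearing carbon at carbon path, the endo nitro-bearing carbon at carbon path, the exo nitro-bearing carbon at oxygen path and the endo nitro-bearing carbon at oxygen path does not hold: in rising order of the barrier in electronic energy above the separated molecules at ωB97M-V/def2-TZVP//B3LYP-D3(BJ)/def2-SVP in the gas phase: the endo nitro-bearing carbon at carbon path, 8.2 kcal/mol; the exo nitro-bearing carbon at carbon path, 10.1 kcal/mol; the endo nitro-bearing carbon at oxygen path, 17.9 kcal/mol, and the exo nitro-bearing carbon at oxygen path, 18.2 kcal/mol, about the same.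

Now to the transition states themselves. Bond orders are Wiberg bond orders in the IAO basis, at B3LYP-D3(BJ)/def2-SVP. The endo path that joins C2 to C1 has 2.06 Å for C2-C1 and 2.09 Å for O5-C8 at the transition state of the endo nitro-bearing carbon at oxygen path. On average the two forming bonds stand at 43% of their change in bond order. Its exo counterpart shows 2.06 Å for C2-C1 and 2.11 Å for O5-C8 at the transition state of the exo nitro-bearing carbon at oxygen path. On average the two forming bonds stand at 42% of their change in bond order. Which of the two new bonds has come further on these two paths? C2-C1 is further along than O5-C8 at the transition state of the endo nitro-bearing carbon at oxygen path, and C2-C1 is further along than O5-C8 at the transition state of the exo nitro-bearing carbon at oxygen path.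

The endo path that joins C2 to C8 has 2.22 Å for C2-C8 and 1.96 Å for O5-C1 at the transition state of the endo nitro-bearing carbon at carbon path. On average the two forming bonds stand at 41% of their change in bond order. Its exo counterpart shows 2.26 Å for C2-C8 and 1.95 Å for O5-C1 at the transition state of the exo nitro-bearing carbon at carbon path. On average the two forming bonds stand at 41% of their change in bond order.

Now put the endo and exo paths of this pairing side by side. The endo nitro-bearing carbon at carbon path is favoured over the exo nitro-bearing carbon at carbon path, of the paths computed. In the calculation, the barrier in electronic energy above the separated molecules at ωB97M-V/def2-TZVP//B3LYP-D3(BJ)/def2-SVP in the gas phase of the endo nitro-bearing carbon at carbon path lies 1.9 kcal/mol below that of the exo nitro-bearing carbon at carbon path. For the two endo paths, the barrier in electronic energy above the separated molecules at ωB97M-V/def2-TZVP//B3LYP-D3(BJ)/def2-SVP in the gas phase of the endo nitro-bearing carbon at oxygen path lies 9.7 kcal/mol above that of the endo nitro-bearing carbon at carbon path. The four paths span a range of 10.0 kcal/mol between the lowest and the highest value of the barrier in electronic energy above the separated molecules at ωB97M-V/def2-TZVP//B3LYP-D3(BJ)/def2-SVP in the gas phase in the series.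

What do the transition states have in common? The transition state is central in all four paths. How evenly do the two new bonds form on each path? In rising order of the synchronicity at the transition state: the endo nitro-bearing carbon at oxygen path, 0.79, and the exo nitro-bearing carbon at oxygen path, 0.79, about the same; the exo nitro-bearing carbon at carbon path, 0.86, and the endo nitro-bearing carbon at carbon path, 0.87, about the same.

And what about the products once the ring is closed? In rising order of the reaction energy in electronic energy between the separate, relaxed molecules of the two sides at ωB97M-V/def2-TZVP//B3LYP-D3(BJ)/def2-SVP in the gas phase: the endo nitro-bearing carbon at oxygen path, -34.5 kcal/mol, and the exo nitro-bearing carbon at carbon path, -33.8 kcal/mol, and the endo nitro-bearing carbon at carbon path, -33.6 kcal/mol, about the same; the exo nitro-bearing carbon at oxygen path, -30.9 kcal/mol.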